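Start with what the drawing shows. In `C/[CH:7]=[N:4]\[CH:1](O)[N:5](C)C`, C1 is bound to a hydroxyl group, to the dimethylamino nitrogen N5 and to N4. N4 is joined by a double bond to C7, and C7 bears a methyl group. C1 and C7 are thus both neighbours of N4.

The whole change as drawn is `C/[CH:7]=[N:4]\[CH:1](O)[N:5](C)C>>C[CH:7](/[N:4]=[CH:1]/O)[N:5](C)C`. N5-C7 forms and C1-N5 breaks, while C7-N4 drops to a single bond and C1-N4 rises to a double bond. The dimethylamino group moves from C1 to C7 across N4, and at the transition state the reacting atoms N5, C1, N4 and C7 form a ring of four atoms.

The forecaster reasoned that the oxygen of the hydroxyl group should feed electrons into C1 as C1-N5 stretched. It reasoned that C7 would have little to support a cation and would suit attack by the nitrogen. So the forecaster expected the change in C1-N5 to run ahead of the change in N5-C7. The transition state should be central, since bond loss and bond gain should be comparable in extent. The forecaster expected charge separation in the four-atom ring to carry a cost in energy, and it thought the hydroxyl and amino groups would ease the way. The path should run in one stage through a single transition state.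

Now the calculation. Energies are given in electronic energy at B3LYP-D3(BJ)/def2-SVP in the gas phase, unless something else is named, and a barrier is counted from the minimum at the reactant end of the path. The bond orders are of Wiberg's kind, in the IAO basis.

The two bonds to watch along the path are N5-C7 and C1-N5. At 1% of the stretch of the path in which the bonds change the electronic energy at B3LYP-D3(BJ)/def2-SVP in the gas phase is 26.0 kcal/mol above the minimum at the reactant end of the path, with N5-C7 at 2.34 Å (bond order 0.07), C1-N5 at 1.50 Å (0.94).

Where does the transition state lie? The transition state lies at 36% of the stretch of the path in which the bonds change. The climb comes out as a 47.9 kcal/mol barrier in electronic energy above the minimum at the reactant end of the path at B3LYP-D3(BJ)/def2-SVP in the gas phase. Beside it stands a 47.4 kcal/mol barrier in electronic energy above the minimum at the reactant end of the path at ωB97M-V/def2-TZVP//B3LYP-D3(BJ)/def2-SVP in the gas phase. For the height of the climb, the blind forecast of 35.0 kcal/mol for the barrier in electronic energy above the minimum at the reactant end of the path at B3LYP-D3(BJ)/def2-SVP in the gas phase lies 12.9 kcal/mol under the calculated value. The blind forecast that the transition state would be central does not hold: judged by how far the bond changes have come, the transition state is early.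

Do the bonds change together or one after the other? The forecast that C1-N5 would change before N5-C7 along the path does not hold: along the path N5-C7 changes before C1-N5. N5-C7 reaches half of its change at 34% of the stretch of the path in which the bonds change, and C1-N5 reaches half of its change at 62% of that stretch. The blind forecast that the path would run in one stage holds: along the path the bonds change in one stage.

Now C1-N5 once more, with N5-C7 beside it. At 74% of the stretch of the path in which the bonds change the electronic energy at B3LYP-D3(BJ)/def2-SVP in the gas phase is 38.0 kcal/mol above the minimum at the reactant end of the path, with N5-C7 at 1.54 Å (bond order 0.90), C1-N5 at 1.97 Å (0.30).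

The point at 74% of that stretch is not the path's end: its energy stands 42.4 kcal/mol above the minimum at the product end of the path. The calculation gives a reaction energy of -4.4 kcal/mol in electronic energy between the minima at the two ends of the path at B3LYP-D3(BJ)/def2-SVP in the gas phase.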